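`Cc1nc(Nc2ccccc2)c([N+](=O)[O-])n1C[C:1](C)=[O:4].[RuH:6]<-1<-2<-3<-4<-56(<-[NH:5](C)CC[O]6)<-[cH]6[cH]5[cH]4[cH]3[cH]1[cH]62`

Begin with the organic partner, a ketone. Its carbonyl group is C1 and O4, and C1 carries a methyl group on one side. On the other side, a methylene group ties C1 to a ring nitrogen of an imidazole that also bears a methyl, a nitro and an anilino group. Now look at the whole step, from start to end: `Cc1nc(Nc2ccccc2)c([N+](=O)[O-])n1C[C:1](C)=[O:4].[RuH:6]<-1<-2<-3<-4<-56(<-[NH:5](C)CC[O]6)<-[cH]6[cH]5[cH]4[cH]3[cH]1[cH]62>>Cc1nc(Nc2ccccc2)c([N+](=O)[O-])n1C[C@@H:1](C)[OH:4].[Ru:6]<-1<-2<-3<-4<-56([O]CC[N:5]6C)<-[cH]6[cH]5[cH]4[cH]3[cH]2[cH]61`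

The energies and geometries are those of OrbMol v2, a neural network potential. What sits on the metal? In the starting complex Ru6 carries benzene and an amino alkoxide. You can see the benzene ring held side-on through all its carbons. An ethylene bridge links N5 to the alkoxide oxygen, and the chelate closes through Ru6. N5 also carries a methyl group and H5, while Ru6 carries the hydride H6.

Which atoms move, then? In the drawing C1-H6 and O4-H5 form while Ru6-H6 and N5-H5 break. The step is a transfer of two hydrogens, one from ruthenium and one from nitrogen, to a carbonyl group. Read the end of the drawing and you find C1 as an alcohol carbon, bearing the former H6 and the hydroxyl group O4-H5, while N5 stays on Ru6 as an amido nitrogen.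

Do the partners drift apart at either end? At the start and at the end the two drawn molecules make up one complex. What about distances at the outset and at the finish? Bond lengths at the start and the end are left out, as too few were checked.

How far has each hydrogen travelled at the top? At the transition state the hydride lies nearer to carbon than to the metal but still bridges both, and the proton is on the move. C1-H6 is 1.19 Å at the top, and Ru6-H6 is 1.97 Å at the top. N5-H5 reads 1.18 Å at the top, and at the top O4-H5 comes to 1.33 Å. At the top the angle Ru6-H6-C1 comes to 147°, and at the top the angle N5-H5-O4 comes to 169°. O4-C1 is 1.33 Å at the top, and Ru6-N5 comes to 2.11 Å at the top.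

Does the path halt anywhere in between? A stop on the way, at an ion pair in which only the hydride has moved, is not ruled out by this method, and it would mean a second saddle point.

And what does the climb cost you? OrbMol v2 aims to copy ωB97M-V/def2-TZVPD; a small network trained at that level on like steps corrected the electronic energies. The electronic energies hold no zero-point energy, while a hydrogen moves in this step. The zero is the first minimum, with gas-phase electronic energy. The path crosses a saddle point 12.5 kcal/mol above the start. Only one starting conformer and arrangement of the partners was followed. The second minimum sits 2.4 kcal/mol above the first, and that leaves you a return barrier of 10.1 kcal/mol.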